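How far have the two new bonds come at the saddle point of `c1ccc([C:4]#[N+:2][S-:8])cc1.C[C:5](C1CC1)=[CH2:7]>>C[C@:5]1(C2CC2)[C:4](c2ccccc2)=[N:2][S:8][CH2:7]1`, and how high is the barrier to reach it?

The step drawn here, read from left to right, is a 1,3-dipolar cycloaddition of a nitrile sulfide to an alkene. Partner A is `[S-:8][N+:2]#[C:4]c1ccccc1`, which bears N2, C4 and S8, and partner B is `[CH2:7]=[C:5](C)C1CC1`, which bears C5 and C7. In partner A, C4 carries the phenyl ring and is triply bonded to N2, which bears S8; as drawn, N2 has a positive and S8 a negative formal charge. In partner B, C5 carries a methyl group and a cyclopropyl ring and is doubly bonded to the methylene end C7. The atoms C4 and S8 are the two ends of the chain in partner A, and C5 and C7 are the two ends of the double bond in partner B.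

The bonds C4-C5 and S8-C7 form. C5-C7 drops to a single bond, and the drawn triple bond C4-N2 becomes a double bond. The product holds a ring of five members.

Does anything stand between the two sides as an intermediate? The path has a single stage. Charges are IAO charges and bond orders are Wiberg bond orders in the IAO basis, at B3LYP-D3(BJ)/def2-SVP. The saddle point shows C4-C5 at 2.28 Å and S8-C7 at 2.59 Å at the transition state. At the other end stand C4-C5 at 1.55 Å at the product end of the path and S8-C7 at 1.84 Å.

How far has each new bond come? The structure has a bond order of 0.28 for C4-C5 at the transition state and a bond order of 0.33 for S8-C7. S8-C7 and C4-C5 are about equally far along at the transition state, and the two forming bonds have made 31% of their change in bond order on average at the transition state. The saddle point is early.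

Which partner gives electrons? Across the frontier orbitals, the gap from the HOMO of partner B to the LUMO of partner A at B3LYP-D3(BJ)/def2-SVP, 4.7 eV, is smaller than the gap from the HOMO of partner A to the LUMO of partner B at B3LYP-D3(BJ)/def2-SVP, 6.1 eV. The charges on the partners come to a net charge of 0.01 e on partner A at the transition state and a net charge of -0.01 e on partner B at the transition state.

How high is the barrier? Energies are given in electronic energy at ωB97M-V/def2-TZVP//B3LYP-D3(BJ)/def2-SVP in the gas phase and a barrier is counted from the separated molecules, unless something else is named. The calculation gives a barrier that comes to 12.1 kcal/mol in electronic energy above the separated molecules at ωB97M-V/def2-TZVP//B3LYP-D3(BJ)/def2-SVP in the gas phase.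

What does bending each partner into shape cost, and what comes back from their contact? The 19.1 kcal/mol of electronic energy to distort partner A, the 9.3 kcal/mol of electronic energy to distort partner B and the electronic interaction energy of -20.1 kcal/mol between them add up to the barrier of 8.3 kcal/mol in electronic energy above the separated molecules at B3LYP-D3(BJ)/def2-SVP in the gas phase.

Where does the step end? The two sides are separated by a reaction energy that comes to -47.9 kcal/mol in electronic energy between the separate, relaxed molecules of the two sides at ωB97M-V/def2-TZVP//B3LYP-D3(BJ)/def2-SVP in the gas phase.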